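Start with what sits on and next to the reacting atoms in the drawing: `N#Cc1cccc([C:8]2=[CH:3][CH:4]=[CH:7][CH2:10][S:5](=O)(=O)[CH2:6]2)c1>>N#Cc1cccc([C:8](/[CH:3]=[CH:4]\[CH:7]=[CH2:10])=[CH2:6])c1.O=[S:5]=O`. The step drawn here, read from left to right, is a cheletropic loss of sulfur dioxide from a 2,7-dihydrothiepine 1,1-dioxide to a hexa-1,3,5-triene whose middle double bond is cis along the chain. The sulfur S5 carries two oxo oxygens and is bonded to two methylene carbons, C6 and C10, each with two hydrogens. C6 is attached to C8, the one ring carbon with a substituent: a phenyl ring that bears a cyano group meta to C8. C10 is attached to C7, a carbon with one hydrogen, and C7 is double-bonded to C4. C4 is single-bonded to C3, each of them with one hydrogen, and C3 is double-bonded to C8. Counting S5, the drawn ring of the reactant has seven members, six carbons and one sulfur. At the sulfur, C10-S5 breaks and C6-S5 breaks, and S5 leaves with both its oxygens as `O=S=O`. The carbon product is the open chain `[CH2:10]=[CH:7]/[CH:4]=[CH:3]\[C:8](=[CH2:6])c1cccc(C#N)c1`, with C6 and C10 as its methylene ends. Along that chain the atoms run C6, C8, C3, C4, C7, C10, and the phenyl ring stands on the carbon one place in from C6. C8-C6 rises to a double bond, and C10-C7 rises to a double bond. C4-C3 rises to a double bond. C3-C8 drops to a single bond, and C7-C4 drops to a single bond. A solvent model enters by single points alone, on the geometries optimised in the gas phase; the level is B3LYP-D3(BJ)/def2-SVP throughout, and the kind of energy is electronic; every barrier is taken from the reactant at its lowest located minimum. For this step a barrier of 21.3 kcal/mol in the gas phase stands beside one of 21.8 kcal/mol in a conductor-like polarizable continuum model of toluene, a shift of +0.5 kcal/mol with the change of medium. In the class as counted, 137 steps, eight of ten shifts lie from +0.1 kcal/mol to +0.8 kcal/mol, around a median of +0.6 kcal/mol; this step belongs to those counted and lies within that span. Where a further step of this class comes in, to get the barrier in the conductor-like model of toluene, add 0.6 kcal/mol to the one in the gas phase; the margin on that is 0.5 kcal/mol, the span's greatest distance from the median; what the margin covers is the shift's spread among the counted steps, not a model's error; more than half of the median shift is margin here (0.5 kcal/mol of 0.6 kcal/mol): the direction carries to a further step, the size much less so. Carried out on this step, the rule gives 21.3 kcal/mol plus 0.6 kcal/mol, that is 21.9 kcal/mol; the calculation in the conductor-like model of toluene gives 21.8 kcal/mol, a distance of 0.1 kcal/mol, inside the margin; with nothing added the gap would be 0.5 kcal/mol. This step's gas-phase barrier is better taken from ωB97M-V/def2-TZVP, which on the same geometries gives 38.2 kcal/mol.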